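Notes to self on this step, starting from the drawn structures. In `C[CH:1]([CH:7]=[O:8])[C:3](N)=O` the carbon C1 carries a methyl group, the aldehyde carbon C7 with its oxygen O8, and the amide carbon C3. The other molecule is `C[OH:2]`, with H2 sitting on O2. The product is `C[O:2][CH:1](C)[CH:7]([OH:8])[C:3](N)=O`: the methoxy oxygen O2 is now on C1, the amide carbon C3 is now on C7, and O8 carries the former H2.

Bookkeeping of the bonds. C1-O2 forms, C7-C3 forms and O8-H2 forms. C1-C3 breaks and O2-H2 breaks. C7-O8 drops to a single bond. So the amide group shifts from one carbon to its neighbour, the methoxy group takes the vacated place, and the hydroxyl hydrogen of the alcohol ends up on the former aldehyde oxygen. At the saddle point the reacting atoms form a ring of six atoms. The saddle point and the minima on both sides were optimised at B3LYP-D3(BJ)/def2-SVP in the gas phase; every other level below is a single point on those geometries.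

Open questions for later use. How high is the barrier for moving three bonds into place while two others give way? What number does each of the other levels put on it? By how much does each differ from the geometry's own level?

Convention before any energy: barriers are counted from the separated molecules; unless something else is named they are given in electronic energy, in the gas phase, at B3LYP-D3(BJ)/def2-SVP. At the geometry's own level the calculation gives a 51.0 kcal/mol barrier in electronic energy above the separated molecules at B3LYP-D3(BJ)/def2-SVP in the gas phase. Next in line stands a 55.4 kcal/mol barrier in electronic energy above the separated molecules at B3LYP/def2-SVP//B3LYP-D3(BJ)/def2-SVP in the gas phase. Then comes a 57.2 kcal/mol barrier in electronic energy above the separated molecules at M06-2X/def2-TZVP//B3LYP-D3(BJ)/def2-SVP in the gas phase. The remaining single point yields a 56.9 kcal/mol barrier in electronic energy above the separated molecules at ωB97M-V/def2-TZVP//B3LYP-D3(BJ)/def2-SVP in the gas phase.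

Now the shifts, levels in the same order. Going from B3LYP-D3(BJ)/def2-SVP to B3LYP/def2-SVP//B3LYP-D3(BJ)/def2-SVP, in electronic energy in the gas phase, raises the barrier, counted from the separated molecules, by 4.4 kcal/mol. Going from B3LYP-D3(BJ)/def2-SVP to M06-2X/def2-TZVP//B3LYP-D3(BJ)/def2-SVP, in electronic energy in the gas phase, raises the barrier, counted from the separated molecules, by 6.2 kcal/mol. Going from B3LYP-D3(BJ)/def2-SVP to ωB97M-V/def2-TZVP//B3LYP-D3(BJ)/def2-SVP, in electronic energy in the gas phase, raises the barrier, counted from the separated molecules, by 5.8 kcal/mol.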